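Start with what the drawing gives you: `CC(C)(C)[C:7](=O)[O:8]/[CH:1]=[CH:4]\[C:6](C)=[O:2]>>CC(C)(C)[C:7](=O)[O:2]/[C:6](C)=[CH:4]\[CH:1]=[O:8]`. On the left, C7 carries a tert-butyl group and a carbonyl oxygen, and it is bonded to O8. O8 sits on C1, which is double-bonded to C4. C4 is joined to C6, and C6 carries a methyl group and the carbonyl oxygen O2. On the right, C7 sits on O2, while O8 is the aldehyde oxygen on C1. So O2-C7 forms and O8-C7 breaks. C6-C4 rises to a double bond, and so does C1-O8. O2-C6 drops to a single bond, and so does C4-C1.

As drawn, from left to right, this step is a 1,5-shift of an acyl group between the two oxygens of an enol ester of a 1,3-dicarbonyl compound.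

What would you expect from these structures alone? The forecaster pictured C7 bridged between O8 and O2 at the saddle point. It reasoned that the cost would come from pyramidalizing C7 and from separating charge with nothing around to stabilize it. The forecaster judged that the tert-butyl group would add to that cost. For the two ends of the step, the forecaster reasoned that the more substituted alkene of the product should favour that side. It expected the exchange of ketone conjugation for aldehyde conjugation to work the other way. The forecaster concluded that the product would lie below the reactant.

So how high is the climb? Energies are given in electronic energy at ωB97M-V/def2-TZVP//B3LYP-D3(BJ)/def2-SVP in the gas phase, unless something else is named, and a barrier is counted from the reactant at its lowest located minimum. For this step the calculation gives a 16.7 kcal/mol barrier in electronic energy above the reactant at its lowest located minimum at ωB97M-V/def2-TZVP//B3LYP-D3(BJ)/def2-SVP in the gas phase. The blind forecast of 30.0 kcal/mol for the barrier in electronic energy above the reactant at its lowest located minimum at ωB97M-V/def2-TZVP//B3LYP-D3(BJ)/def2-SVP in the gas phase was 13.3 kcal/mol too high.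

Now take the kinds of energy one at a time. Zero-point energy brings you to a 16.1 kcal/mol barrier in electronic energy with zero-point energy above the reactant at its lowest located minimum at ωB97M-V/def2-TZVP//B3LYP-D3(BJ)/def2-SVP in the gas phase. Enthalpy comes out as a 15.5 kcal/mol barrier in enthalpy above the reactant at its lowest located minimum at ωB97M-V/def2-TZVP//B3LYP-D3(BJ)/def2-SVP in the gas phase. With all modes harmonic, the free energy shows an 18.7 kcal/mol barrier in free energy (harmonic, 1 atm) above the reactant at its lowest located minimum at ωB97M-V/def2-TZVP//B3LYP-D3(BJ)/def2-SVP in the gas phase. The treatment of low modes after Grimme yields a 17.5 kcal/mol barrier in free energy (low modes after Grimme, 1 atm) above the reactant at its lowest located minimum at ωB97M-V/def2-TZVP//B3LYP-D3(BJ)/def2-SVP in the gas phase.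

What about the standard state? For a dissolved species, it is the reference concentration to which a free energy refers, and the usual choice is a molar one. On that footing the harmonic treatment shows an 18.7 kcal/mol barrier in free energy (harmonic, 1 M) above the reactant at its lowest located minimum at ωB97M-V/def2-TZVP//B3LYP-D3(BJ)/def2-SVP in the gas phase. The Grimme treatment stands at a 17.5 kcal/mol barrier in free energy (low modes after Grimme, 1 M) above the reactant at its lowest located minimum at ωB97M-V/def2-TZVP//B3LYP-D3(BJ)/def2-SVP in the gas phase.

Where does the count begin? Every barrier so far has started from the reactant at its lowest located minimum. The end of the path offers a second zero. From there you read a 14.3 kcal/mol barrier in electronic energy above the minimum at the reactant end of the path at ωB97M-V/def2-TZVP//B3LYP-D3(BJ)/def2-SVP in the gas phase.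

And where does the step lead? The step has a reaction energy in electronic energy between the separate, relaxed molecules of the two sides at ωB97M-V/def2-TZVP//B3LYP-D3(BJ)/def2-SVP in the gas phase that comes to 2.8 kcal/mol. The blind forecast of -2.0 kcal/mol for the reaction energy in electronic energy between the separate, relaxed molecules of the two sides at ωB97M-V/def2-TZVP//B3LYP-D3(BJ)/def2-SVP in the gas phase was 4.8 kcal/mol too low. The path shows a reaction energy in electronic energy between the minima at the two ends of the path at ωB97M-V/def2-TZVP//B3LYP-D3(BJ)/def2-SVP in the gas phase that comes to 0.4 kcal/mol. The optimisation level finds a reaction energy in electronic energy between the minima at the two ends of the path at B3LYP-D3(BJ)/def2-SVP in the gas phase that comes to -0.2 kcal/mol.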